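`O=[S@:3]1[CH2:6][C:4](c2ccco2)=[CH:7][CH2:9][O:8]1`

The bonds that have to break are C6-S3 and C9-O8 in `O=[S@:3]1[CH2:6][C:4](c2ccco2)=[CH:7][CH2:9][O:8]1>>O=[S:3]=[O:8].c1coc([C:4](=[CH2:6])[CH:7]=[CH2:9])c1`. The step drawn here, read from left to right, is a retro-hetero-Diels-Alder loss of sulfur dioxide from a sultine to a diene. The sultine `O=[S@:3]1[CH2:6][C:4](c2ccco2)=[CH:7][CH2:9][O:8]1` is a six-membered ring, and going round it from sulfur the atoms run S3, C6, C4, C7, C9, O8. S3 is drawn with a defined configuration, and it bears an oxygen outside the ring besides its links to C6 and O8. C6 and C9 are methylene carbons, one bound to the sulfur and the other to the ring oxygen O8. C4 and C7 share the ring's carbon-carbon double bond; C4 bears a furan ring, joined through the furan carbon next to its oxygen, and C7 bears a hydrogen. C6-C4 rises to a double bond. C7-C9 rises to a double bond, and C4-C7 drops to a single bond. O8-S3 rises to a double bond, which gives S3 two doubly bound oxygens in the sulfur dioxide `O=S=O`. The diene `[CH2:9]=[CH:7][C:4](=[CH2:6])c1ccco1` has new methylene ends at C6 and C9, with the furan ring on C4. In this class one molecule passes through the saddle point; its barriers here are measured from the reactant at its lowest located minimum, at B3LYP-D3(BJ)/def2-SVP, on that level's own geometries and harmonic frequencies, the gas ideal at 1 atm, 298.15 K. To the electronic barrier are added the changes in zero-point energy and thermal enthalpy and the entropy term, which is minus the temperature times the change in entropy. This step's barrier goes from 20.3 kcal/mol in electronic energy to 18.4 kcal/mol in free energy: by -1.9 kcal/mol. By itself the entropy term is -0.4 kcal/mol: on one molecule's way to the saddle point, translation and nearly all rotation stay as they were. Among 324 steps of this class the correction runs from -2.3 kcal/mol to -1.2 kcal/mol in four cases of five, with -1.9 kcal/mol as its median; the step told here lies inside that range. With only the electronic barrier of a further step in hand: take off 1.9 kcal/mol, keep 0.7 kcal/mol as margin; at least four of five counted steps lay inside. Checked on this step itself: 18.4 kcal/mol from the rule, 18.4 kcal/mol from the calculation, a distance of 0.0 kcal/mol, inside the margin.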